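The ring of reacting atoms at the saddle point has six members, and the step that passes through it is drawn as `O[CH:7]=[CH2:3].C[N:9](C)[CH:4](C)[NH2:5]>>[H]/[N:5]=[CH:4]\C.C[N:9](C)[CH:7](O)[CH3:3]`. A sceptic starts by walking round that ring: C3, H5, N5, C4, N9, C7, and back to C3. What must change along it can be read from the drawing. C3-H5 forms and C7-N9 forms. H5-N5 breaks and N9-C4 breaks. C4-N5 rises to a double bond, and C7-C3 drops to a single bond. In terms of groups, the dimethylamino group on N9 moves from C4 to C7, H5 moves from N5 to C3, and the two products are `[H]/N=C\C` and `[CH3:3][CH:7](O)[N:9](C)C`. The hydroxyl group stays on C7 throughout.

Before any number, what has to be known? Where the structures were found, for one. The saddle point and the minima on both sides were optimised at B3LYP-D3(BJ)/def2-SVP in the gas phase; every other level here is a single point on those geometries. Three questions are then open. How high is the barrier for this exchange of partners? What part of that number belongs to the dispersion term? And how far does the figure differ at each of the other levels?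

The level is B3LYP-D3(BJ)/def2-SVP in the gas phase and the energies are given in electronic energy, unless something else is named; a barrier is counted from the separated molecules. For a start, the calculation reports a barrier in electronic energy above the separated molecules at B3LYP-D3(BJ)/def2-SVP in the gas phase that comes to 47.3 kcal/mol. The reaction itself comes with a -6.0 kcal/mol reaction energy in electronic energy between the separate, relaxed molecules of the two sides at B3LYP-D3(BJ)/def2-SVP in the gas phase.

What does the level carrying no dispersion term report? Stripped down this way, the step shows a barrier in electronic energy above the separated molecules at B3LYP/def2-SVP//B3LYP-D3(BJ)/def2-SVP in the gas phase that comes to 55.3 kcal/mol. Alongside it stands a -6.6 kcal/mol reaction energy in electronic energy between the separate, relaxed molecules of the two sides at B3LYP/def2-SVP//B3LYP-D3(BJ)/def2-SVP in the gas phase. As a difference, at B3LYP-D3(BJ)/def2-SVP, in electronic energy, the D3(BJ) dispersion term lowers the barrier, counted from the separated molecules, by 8.0 kcal/mol.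

So far the basis set has stayed the same. What happens to the number once functional and basis set both change? The next single point brings a barrier in electronic energy above the separated molecules at M06-2X/def2-TZVP//B3LYP-D3(BJ)/def2-SVP in the gas phase that comes to 50.9 kcal/mol. It comes with a -5.9 kcal/mol reaction energy in electronic energy between the separate, relaxed molecules of the two sides at M06-2X/def2-TZVP//B3LYP-D3(BJ)/def2-SVP in the gas phase. Going from B3LYP-D3(BJ)/def2-SVP to M06-2X/def2-TZVP//B3LYP-D3(BJ)/def2-SVP, in electronic energy in the gas phase, raises the barrier, counted from the separated molecules, by 3.6 kcal/mol.

One level remains to be asked, again on those geometries. The final single point brings a barrier in electronic energy above the separated molecules at ωB97M-V/def2-TZVP//B3LYP-D3(BJ)/def2-SVP in the gas phase that comes to 51.2 kcal/mol. It comes with a -6.5 kcal/mol reaction energy in electronic energy between the separate, relaxed molecules of the two sides at ωB97M-V/def2-TZVP//B3LYP-D3(BJ)/def2-SVP in the gas phase. Going from B3LYP-D3(BJ)/def2-SVP to ωB97M-V/def2-TZVP//B3LYP-D3(BJ)/def2-SVP, in electronic energy in the gas phase, raises the barrier, counted from the separated molecules, by 3.9 kcal/mol.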